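Notes on this one, reading off the drawing: `[CH2:9]=[S+:5][O-:8].CCOC(=O)[C:1]#[CH:6]>>CCOC(=O)[C:1]1=[CH:6][O:8][S:5][CH2:9]1`. On the alkyne the ethyl ester group sits on C1, one end of the triple bond, and C6, the other end, carries a single hydrogen. As drawn, from left to right, this step is a 1,3-dipolar cycloaddition of a sulfine (a thiocarbonyl oxide) to an alkyne.

The left side has two separate molecules. The sulfine `[CH2:9]=[S+:5][O-:8]` is the parent case: a methylene end, C9, doubly bonded to S5, with O8 on sulfur; S5 is drawn with a formal plus charge and O8 with a formal minus charge. Its partner `C#CC(=O)OCC` is a terminal alkyne bearing the ester. The right side has one molecule, `CCOC(=O)C1=COSC1`, a neutral five-membered ring of one sulfur, one oxygen and three carbons.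

Two bonds form. C9-C1 joins the methylene carbon of the sulfine to the ester-bearing alkyne carbon, and O8-C6 joins the sulfine oxygen to the hydrogen-bearing alkyne carbon. C9-S5 drops to a single bond. C1-C6 is drawn triple on the left and double on the right, which leaves the ester group on an alkene carbon of the ring. The formal charges on S5 and O8 are gone on the right. No pair of bonded atoms comes apart in the drawing.

Throughout this class two molecules become one; each reaction energy is the difference between the separate, relaxed molecules of the two sides: what the product side has, less what the reactant side has; the level is B3LYP-D3(BJ)/def2-SVP in the gas phase, for geometries and harmonic frequencies too; 298.15 K, every species an ideal gas at 1 atm. The correction of this step is +17.6 kcal/mol: its reaction energy is -75.5 kcal/mol in electronic energy and -57.9 kcal/mol in free energy. +13.7 kcal/mol is the entropy term by itself: two freely moving molecules have become one, which trades translation and rotation for vibration; the remaining +3.9 kcal/mol of the correction comes from zero-point energy and thermal enthalpy. Taking every class together, over 22,021 computed steps in which two molecules become one, none larger than 28 non-hydrogen atoms, around a median of +18.1 kcal/mol, four in five of the corrections lie from +16.1 kcal/mol to +19.7 kcal/mol; so a step of no known class is estimated by its electronic reaction energy plus 18.1 kcal/mol, with 2.0 kcal/mol as the margin. That margin comes from the classes counted, most of them cycloadditions, and does not hold for every class: many steps that join two molecules add only about 15 kcal/mol. For the 679 steps counted in this class alone the correction has a median of +17.8 kcal/mol and spans +16.3 kcal/mol to +19.2 kcal/mol in four cases of five; this step's own correction lies inside that range. The finer rule puts the reaction energy in free energy of a further step of the class at its electronic reaction energy plus 17.8 kcal/mol, margin 1.5 kcal/mol (how far that range reaches from its median); such a margin covers the correction alone and says nothing of how accurate either reaction energy is. On this step, by the count of molecules alone, -75.5 kcal/mol plus 18.1 kcal/mol gives -57.4 kcal/mol, 0.5 kcal/mol from the computed -57.9 kcal/mol: inside the count's margin of 2.0 kcal/mol. The class's rule, worked likewise: -75.5 kcal/mol plus 17.8 kcal/mol gives -57.7 kcal/mol, 0.2 kcal/mol from the computed -57.9 kcal/mol, inside the class's margin of 1.5 kcal/mol; here the class's rule comes nearer. A basis as small as def2-SVP describes oxidised sulfur poorly. This step's electronic reaction energy is better taken from ωB97M-V/def2-TZVP, which on the same geometries gives -61.3 kcal/mol.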